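`CC(C)[C:9]1=[CH:7][C@H:1](C)[O:6][C:4](=O)[CH2:5]1`

An isopropyl group sits on C9, and a methyl group sits on C1, which is also bonded to the ring oxygen O6. C4 bears the carbonyl oxygen, C5 is a methylene between C4 and C9, and C7 is joined to C9 by the double bond of the six-membered ring. The step as drawn is `CC(C)[C:9]1=[CH:7][C@H:1](C)[O:6][C:4](=O)[CH2:5]1>>CC(C)[C:9](/[CH:7]=[CH:1]/C)=[CH2:5].O=[C:4]=[O:6]`. The step drawn here, read from left to right, is a retro-hetero-Diels-Alder loss of carbon dioxide from a 3,6-dihydro-2-pyranone to a diene. C5-C4 and C1-O6 break. C5-C9 rises to a double bond, C7-C1 rises to a double bond, O6-C4 rises to a double bond, and C9-C7 drops to a single bond.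

The forecaster reasoned that the barrier would come from the cost of stretching two sigma bonds at once before the new pi bonds had formed. The alkyl groups on C9 and C1 were expected to help a little. Carbon dioxide should be strongly favoured, and the conjugation of the diene should add some stabilisation. The forecaster concluded that the step would run downhill in electronic energy.

Barriers are counted from the reactant at its lowest located minimum; unless something else is named they are given in electronic energy, in the gas phase, at ωB97M-V/def2-TZVP//B3LYP-D3(BJ)/def2-SVP. The calculation gives a 38.7 kcal/mol barrier in electronic energy above the reactant at its lowest located minimum at ωB97M-V/def2-TZVP//B3LYP-D3(BJ)/def2-SVP in the gas phase. The blind forecast of 40.0 kcal/mol for the barrier in electronic energy above the reactant at its lowest located minimum at ωB97M-V/def2-TZVP//B3LYP-D3(BJ)/def2-SVP in the gas phase was 1.3 kcal/mol too high, which counts as a hit. The first correction yields a 36.3 kcal/mol barrier in electronic energy with zero-point energy above the reactant at its lowest located minimum at ωB97M-V/def2-TZVP//B3LYP-D3(BJ)/def2-SVP in the gas phase. The enthalpy of activation is the enthalpy of the transition state minus that of the reactant, with zero-point and thermal energy included and entropy left aside. For this saddle point there is a 36.5 kcal/mol barrier in enthalpy above the reactant at its lowest located minimum at ωB97M-V/def2-TZVP//B3LYP-D3(BJ)/def2-SVP in the gas phase. The series continues with a 36.4 kcal/mol barrier in free energy (harmonic, 1 atm) above the reactant at its lowest located minimum at ωB97M-V/def2-TZVP//B3LYP-D3(BJ)/def2-SVP in the gas phase. Going from electronic energy to free energy (harmonic, 1 atm) at B3LYP-D3(BJ)/def2-SVP in the gas phase lowers the barrier, counted from the reactant at its lowest located minimum, by 2.3 kcal/mol. With the low modes treated apart, the figure is a 36.2 kcal/mol barrier in free energy (low modes after Grimme, 1 atm) above the reactant at its lowest located minimum at ωB97M-V/def2-TZVP//B3LYP-D3(BJ)/def2-SVP in the gas phase. Moving the standard state gives a 36.4 kcal/mol barrier in free energy (harmonic, 1 M) above the reactant at its lowest located minimum at ωB97M-V/def2-TZVP//B3LYP-D3(BJ)/def2-SVP in the gas phase and a 36.2 kcal/mol barrier in free energy (low modes after Grimme, 1 M) above the reactant at its lowest located minimum at ωB97M-V/def2-TZVP//B3LYP-D3(BJ)/def2-SVP in the gas phase.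

The path also has a starting point of its own, the minimum at its reactant end. From there the climb comes to a 39.0 kcal/mol barrier in electronic energy above the minimum at the reactant end of the path at ωB97M-V/def2-TZVP//B3LYP-D3(BJ)/def2-SVP in the gas phase.

The path ends on a 2.7 kcal/mol reaction energy in electronic energy between the minima at the two ends of the path at ωB97M-V/def2-TZVP//B3LYP-D3(BJ)/def2-SVP in the gas phase. Beside it stands a 1.1 kcal/mol reaction energy in electronic energy between the minima at the two ends of the path at B3LYP-D3(BJ)/def2-SVP in the gas phase. The last figure for the step is a 4.7 kcal/mol reaction energy in electronic energy between the separate, relaxed molecules of the two sides at ωB97M-V/def2-TZVP//B3LYP-D3(BJ)/def2-SVP in the gas phase. The blind forecast of -12.0 kcal/mol for the reaction energy in electronic energy between the separate, relaxed molecules of the two sides at ωB97M-V/def2-TZVP//B3LYP-D3(BJ)/def2-SVP in the gas phase was 16.7 kcal/mol too low.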